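Three bonds concern us in `C[C:1]#[C:3]C.C[S:2][OH:6]>>C/[CH:1]=[C:3](\C)[S@@:2](C)=[O:6]`: C1-H6 and C3-S2 form, and O6-H6 breaks. The step drawn here, read from left to right, is a syn addition of a sulfenic acid to an alkyne over five centres, giving the vinyl sulfoxide. Partner A is `C[C:1]#[C:3]C`, which bears C1 and C3, and partner B is `C[S:2][OH:6]`, which bears S2, O6 and H6. Each of C1 and C3 carries a methyl group, and the triple bond joins them. S2 carries a methyl group and O6, and O6 carries H6. H6 has to travel from O6 to C1 while S2 attaches to C3, the neighbouring carbon. What does the saddle point look like? How far has each bond come there? Does the hydrogen's journey happen as one motion, and does the path pause anywhere?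

Let us begin with the geometry of the saddle point, a structure with a single imaginary frequency of 1045i cm-1. The optimised structure has 1.42 Å for C1-H6 and 2.39 Å for C3-S2 and 1.18 Å for O6-H6 at the transition state. For comparison, we write up an O6-H6 distance of 0.98 Å at the reactant end of the path, a C1-H6 distance of 1.10 Å at the product end of the path and a C3-S2 distance of 1.83 Å.

Next we want the progress of each bond; by bond order is meant the Wiberg bond order in the IAO basis, by charge the IAO charge, at B3LYP-D3(BJ)/def2-SVP. C1-H6 stands at 40% of its change in bond order at the transition state, C3-S2 stands at 43% of its change in bond order, and O6-H6 stands at 41% of its change in bond order. The three forming and breaking bonds have made 42% of their change in bond order on average, and the transition state is central. We also note C1-C3 with a bond order of 2.29 at the transition state.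

Now the hydrogen on its way from O6 to C1. Along the path O6-H6 and C1-H6 change together, and O6-H6 and C1-H6 are about equally far along at the transition state. What does the imaginary mode move? C1-H6 makes up 53% of the stretching of the three forming and breaking bonds in the imaginary mode, O6-H6 makes up 47% of the stretching of the three forming and breaking bonds in the imaginary mode, and C3-S2 makes up 1% of the stretching of the three forming and breaking bonds in the imaginary mode. And the path as a whole? Along the path the bonds change in one stage.

Now the energy. The level here is ωB97M-V/def2-TZVP//B3LYP-D3(BJ)/def2-SVP in the gas phase and the kind of energy enthalpy, save where another is named; a barrier is measured from the complex of the two partners. How high is the climb? The calculation gives a 20.2 kcal/mol barrier above the complex of the two partners, in enthalpy at ωB97M-V/def2-TZVP//B3LYP-D3(BJ)/def2-SVP in the gas phase. What does it cost to bend each partner into shape? The electronic distortion energy of partner B at B3LYP-D3(BJ)/def2-SVP in the gas phase, 22.2 kcal/mol, is larger than that of partner A, 20.4 kcal/mol. The 20.4 kcal/mol of electronic energy to distort partner A, the 22.2 kcal/mol of electronic energy to distort partner B and the electronic interaction energy of -31.4 kcal/mol between them add up to the barrier of 11.2 kcal/mol in electronic energy above the separated molecules at B3LYP-D3(BJ)/def2-SVP in the gas phase. Where does the step end? The path closes with a reaction energy between the minima at the two ends of the path, in enthalpy at ωB97M-V/def2-TZVP//B3LYP-D3(BJ)/def2-SVP in the gas phase that comes to -20.4 kcal/mol.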